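`C/[C:4]([CH3:1])=[C:7](\C)[CH-:5][N+:6]#[C:10]c1cccc(F)c1`

The two bonds at stake are H1-C10 and H1-C1, in the step drawn as `C/[C:4]([CH3:1])=[C:7](\C)[CH-:5][N+:6]#[C:10]c1cccc(F)c1>>C[C:4](=[CH2:1])/[C:7](C)=[CH:5]\[N:6]=[CH:10]\c1cccc(F)c1`. H1-C10 forms. H1-C1 breaks. As drawn, from left to right, this step is a [1,6] shift of hydrogen from a methyl group, cis to the dipole on the far carbon of the vinyl group, to the nitrile carbon of a C-vinyl nitrile ylide, giving a 2-azatriene.

H1 starts on C1, a methyl carbon attached to C4, and ends on C10, the carbon that bears the fluorophenyl ring. C4 and C7 each carry a further methyl group, and C5 bears the formal negative charge beside the positively charged N6. The drawing also asks for changes along the chain that links the two carbons: C1-C4 rises to a double bond, C4-C7 drops to a single bond, C7-C5 rises to a double bond, and N6-C10 drops from a triple to a double bond.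

How long are the two reacting bonds at the saddle point? In the calculation, H1-C10 at the transition state, 1.47 Å, is longer than H1-C1, 1.28 Å. The reference values for these two bonds are H1-C1 measuring 1.11 Å at the reactant end of the path and H1-C10 measuring 1.10 Å at the product end of the path.

For what comes next, charges are IAO charges and bond orders are Wiberg bond orders in the IAO basis, at B3LYP-D3(BJ)/def2-SVP. How far has each reacting bond come, and where between reactant and product does the structure lie? The calculation finds that H1-C1 stands at 40% of its change in bond order at the transition state, while H1-C10 stands at 38% of its change in bond order. H1-C1 and H1-C10 are about equally far along at the transition state, with a synchronicity of 0.99 at the transition state. The two forming and breaking bonds have made 39% of their change in bond order on average at the transition state, and this is an early transition state. The path runs in one stage.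

What has happened along the chain at this point? The saddle point has C1-C4 with a bond order of 1.23 at the transition state and C7-C5 with a bond order of 1.27. The same structure has C4-C7 with a bond order of 1.49 and C5-N6 with a bond order of 1.43.

What charge does H1 carry on its way between the two carbons? The calculation assigns 0.13 e on H1 at the reactant end of the path and 0.12 e on H1 at the transition state. The receiving carbon has -0.07 e on C10 at the reactant end of the path and 0.00 e on C10 at the transition state.

How high is the climb, and where does the step end? What follows is electronic energy at ωB97M-V/def2-TZVP on geometries from B3LYP-D3(BJ)/def2-SVP in the gas phase, with each barrier counted from the reactant at its lowest located minimum, wherever nothing else is named. The computed climb is a barrier that comes to 14.5 kcal/mol above the reactant at its lowest located minimum, in electronic energy at ωB97M-V/def2-TZVP//B3LYP-D3(BJ)/def2-SVP in the gas phase. The computed profile closes with a reaction energy of -28.7 kcal/mol between the reactant and the product, each at its lowest located minimum, in electronic energy at ωB97M-V/def2-TZVP//B3LYP-D3(BJ)/def2-SVP in the gas phase.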